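Let us start with what sits where, colleagues. In `C[S:3]C`, S3 carries two methyl groups. The ring of `[Br:6][CH:9]1CCCC1` has five carbon atoms. C9 carries Br6 and a hydrogen, with a methylene group on either side. Here is the whole step on the board: `C[S:3]C.C1CC[CH:9]([Br:6])C1>>C[S+:3](C)[CH:9]1CCCC1.[Br-:6]`. S3-C9 forms and C9-Br6 breaks. Both partners on the left are neutral, and on the right S3 bears a formal positive charge while Br6 is an anion.

The step drawn here, read from left to right, is a bimolecular alkylation of a sulfide by an alkyl halide to a sulfonium salt.

From these structures one would expect the sulfur to be a decent nucleophile toward carbon but not a strong one. Bromide should be a good leaving group. The forecaster reasoned that the barrier should be typical of a secondary alkyl bromide with a neutral sulfur nucleophile. One would expect a single substitution with one transition state, and the path should run in one stage. The forecaster pictured the forming and the breaking as synchronous, with neither bond in the lead. Charge separation should put the transition state past the midpoint. The forecaster concluded that it would be late rather than central.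

Now we turn to the calculation. Barriers are counted from the complex of the two partners; the geometries were optimised in that medium too; unless something else is named they are given in electronic energy, in a conductor-like polarizable continuum model of acetonitrile, at B3LYP-D3(BJ)/ma-def2-SVP (with p functions on hydrogen). By bond order is meant the Wiberg bond order in the IAO basis.

Let us walk along the path with our eyes on C9-Br6 and S3-C9. 26% into the stretch of the path in which the bonds change, the electronic energy at B3LYP-D3(BJ)/ma-def2-SVP (with p functions on hydrogen) in a conductor-like polarizable continuum model of acetonitrile stands at 12.1 kcal/mol above the complex of the two partners; S3-C9 is 2.97 Å long (bond order 0.09), C9-Br6 is 2.49 Å long (0.60).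

Where does the transition state lie on this stretch? The transition state comes at 45% of the stretch of the path in which the bonds change. The blind forecast that the transition state would be late does not hold: judged by how far the bond changes have come, the transition state is central.

How high is that saddle point? The calculation gives a barrier in electronic energy above the complex of the two partners at B3LYP-D3(BJ)/ma-def2-SVP (with p functions on hydrogen) in a conductor-like polarizable continuum model of acetonitrile that comes to 14.3 kcal/mol. Right beside it stands a barrier in electronic energy above the complex of the two partners at ωB97M-V/def2-TZVP//B3LYP-D3(BJ)/ma-def2-SVP (with p functions on hydrogen) in a conductor-like polarizable continuum model of acetonitrile that comes to 20.3 kcal/mol. The blind forecast of 24.0 kcal/mol for the barrier in electronic energy above the complex of the two partners at B3LYP-D3(BJ)/ma-def2-SVP (with p functions on hydrogen) in a conductor-like polarizable continuum model of acetonitrile was 9.7 kcal/mol too high.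

Do S3-C9 and C9-Br6 change together, or one after the other? The blind forecast that the two bonds would change together along the path does not hold: along the path C9-Br6 changes before S3-C9. We mark each of the two bonds on the board. C9-Br6 is half changed at 37% of the stretch of the path in which the bonds change, while S3-C9 is half changed at 62% of that stretch. We stop at the saddle point once more and compare the two bonds there. C9-Br6 is further along than S3-C9 at the transition state.

And the shape of the whole profile? The blind forecast that the path would run in one stage holds: the path has a single stage.

Past the saddle point we return to S3-C9 and C9-Br6. 99% into the stretch of the path in which the bonds change, the electronic energy at B3LYP-D3(BJ)/ma-def2-SVP (with p functions on hydrogen) in a conductor-like polarizable continuum model of acetonitrile stands at 3.0 kcal/mol below the complex of the two partners; S3-C9 is 2.03 Å long (bond order 0.85), C9-Br6 is 3.27 Å long (0.02). The point at 99% of that stretch is not the path's end: its energy stands 8.3 kcal/mol above the minimum at the product end of the path. The step comes out with a reaction energy of -11.3 kcal/mol in electronic energy between the minima at the two ends of the path at B3LYP-D3(BJ)/ma-def2-SVP (with p functions on hydrogen) in a conductor-like polarizable continuum model of acetonitrile.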